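In `N[O:7][CH:5](N)[CH2:6][OH:8]>>N[O:7][CH2:6][CH:5](N)[OH:8]`, C5-O8 and C6-O7 have to be made, and C5-O7 and C6-O8 have to be broken. What changes in this step is this: two carbon-oxygen bonds form and two carbon-oxygen bonds break; the class of this step holds steps that start from one molecule, taken from two public data sets and computed anew, that share one pattern of such changes with it. Membership goes by the changing bonds and by which of them share an atom, not by what else the molecule bears; the largest member has 9 non-hydrogen atoms.

What is the starting molecule? It is an uncharged open chain of two carbon atoms. C5 bears one hydrogen, an amino group and O7. O7 is the inner oxygen of an aminooxy group: beyond C5 it carries a terminal amino group through a nitrogen-oxygen single bond. C6 is a methylene carbon that bears the hydroxyl group, with O8 as its oxygen.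

How do the two oxygens stand to each other? They are attached to neighbouring carbons, O7 to C5 and O8 to C6, each by a single bond. C5 bears two heteroatoms and C6 bears one.

Which ring belongs to this step? At the saddle point the reacting atoms C5, O7, C6 and O8 form a ring of four atoms.

What is new in the product? C5 now bears O8 as a hydroxyl group beside its amino group, and C6, a methylene carbon again, bears O7 and with it the aminooxy group.

Barriers from the minimum at the reactant end of the path, in electronic energy, in the gas phase, on geometries optimised at B3LYP-D3(BJ)/def2-SVP. This step's barrier reads 71.7 kcal/mol at B3LYP-D3(BJ)/def2-SVP and 75.9 kcal/mol at ωB97M-V/def2-TZVP, a move by +4.2 kcal/mol. The class's own record, 127 steps computed alike: a median move of +3.4 kcal/mol, eight of ten from +0.9 kcal/mol to +5.3 kcal/mol: this step lies inside that span. Take the barrier at B3LYP-D3(BJ)/def2-SVP of a next step computed alike and add the median of its class; the barrier at ωB97M-V/def2-TZVP should lie within 2.5 kcal/mol of that: it held in eight of ten or more of these steps. 4.2 kcal/mol is this step's miss with nothing added, 0.8 kcal/mol its miss with the median added (71.7 kcal/mol gives 75.1 kcal/mol, against 75.9 kcal/mol at ωB97M-V/def2-TZVP); the second is within the allowance. The 127 steps counted include this step.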